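Take the step as drawn, `C/[CH:2]=[N+:1](/C)[O-:9].O=C1OC[CH:3]=[CH:4]1>>C[C@H:2]1[N:1](C)[O:9][C@H:3]2COC(=O)[C@@H:4]12`, and ask what sits on the reacting atoms. C2 carries a methyl group and a hydrogen and is double-bonded to N1. N1, with its formal plus charge, carries the second methyl group and O9, which has the formal minus charge. In the other molecule, a five-membered ring, C3 and C4 share the double bond. C4 stands next to the carbonyl carbon; C3 stands next to the ring methylene, and that methylene is joined to the ring oxygen. Which bonds must change? C2-C4 forms and O9-C3 forms, so a new five-membered ring closes onto the old one. C2-N1 drops to a single bond, and C4-C3 drops to a single bond.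

The step drawn here, read from left to right, is a 1,3-dipolar cycloaddition of a nitrone to an alkene.

The saddle point and the minima on both sides were optimised at B3LYP-D3(BJ)/def2-SVP in gas phase, and that saddle point has the exo shape. Two further levels, ωB97X-D/def2-SVP and ωB97X-D/def2-TZVP, are single points on those geometries. So what can you ask? How high is the barrier at each level, and how far does the number differ from level to level?

One convention first: unless the sentence names something else, read every energy as electronic energy at B3LYP-D3(BJ)/def2-SVP in the gas phase and every barrier as measured from the separated molecules.

What does it cost to reach the saddle point? The calculation starts you off with a barrier of 3.8 kcal/mol at B3LYP-D3(BJ)/def2-SVP in the gas phase, in electronic energy, above the separated molecules. Keep the basis set and change the method, and you meet a barrier of 5.6 kcal/mol at ωB97X-D/def2-SVP//B3LYP-D3(BJ)/def2-SVP in the gas phase, in electronic energy, above the separated molecules. Now take the triple-zeta basis set, and the step has a barrier of 11.9 kcal/mol at ωB97X-D/def2-TZVP//B3LYP-D3(BJ)/def2-SVP in the gas phase, in electronic energy, above the separated molecules.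

What about the product side, `C[C@@H]1[C@@H]2C(=O)OC[C@@H]2ON1C`? Here you start from a -29.1 kcal/mol reaction energy at B3LYP-D3(BJ)/def2-SVP in the gas phase, in electronic energy, between the separate, relaxed molecules of the two sides. The next level along has a -35.7 kcal/mol reaction energy at ωB97X-D/def2-SVP//B3LYP-D3(BJ)/def2-SVP in the gas phase, in electronic energy, between the separate, relaxed molecules of the two sides. The last level has a -28.2 kcal/mol reaction energy at ωB97X-D/def2-TZVP//B3LYP-D3(BJ)/def2-SVP in the gas phase, in electronic energy, between the separate, relaxed molecules of the two sides.

Now return to the barrier and set each single-point level against the level of the geometry. Going from B3LYP-D3(BJ)/def2-SVP to ωB97X-D/def2-SVP//B3LYP-D3(BJ)/def2-SVP, in electronic energy in the gas phase, raises the barrier, counted from the separated molecules, by 1.8 kcal/mol. And the remaining level? Going from B3LYP-D3(BJ)/def2-SVP to ωB97X-D/def2-TZVP//B3LYP-D3(BJ)/def2-SVP, in electronic energy in the gas phase, raises the barrier, counted from the separated molecules, by 8.1 kcal/mol.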